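The question is how the reaction `C[C:2](C)=[NH:8].[H]/N=[CH:6]/[CH3:5]>>[H]/N=[CH:6]\[NH:8][C:2](C)(C)[CH3:5]` runs along its path, and which of its bonds moves when.

At the reactant end stand two molecules. In `C[C:2](C)=[NH:8]`, C2 carries two methyl groups and a double bond to N8, and N8 carries one hydrogen. In `[H]/N=[CH:6]/[CH3:5]`, C6 carries one hydrogen, a double bond to a nitrogen with one hydrogen of its own, and the methyl carbon C5. In the drawn product `[H]/N=[CH:6]\[NH:8][C:2](C)(C)[CH3:5]`, C2 has become a carbon with three methyl groups and N8, and C5 is one of those three methyl carbons. N8 now stands between C2 and C6, and C6 keeps its double bond to the other nitrogen. So the methyl carbon C5 has moved from C6 to C2, and N8 has taken its place on C6. The drawing asks for four changes: C5-C2 forms, N8-C6 forms, C5-C6 breaks, and C2-N8 drops to a single bond. The atoms C2, N8, C6 and C5 are the reacting atoms, and at the transition state they form a ring of four atoms.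

Now the path itself. What follows is electronic energy at B3LYP-D3(BJ)/def2-SVP in the gas phase wherever nothing else is named, with each barrier counted from the complex of the two partners. The bond orders are of Wiberg's kind, in the IAO basis. The atoms to look at are N8, C6 and C5. At 25% of the stretch of the path in which the bonds change the electronic energy at B3LYP-D3(BJ)/def2-SVP in the gas phase is 56.0 kcal/mol above the complex of the two partners, with C5-C2 at 2.52 Å (bond order 0.02), N8-C6 at 1.69 Å (0.57), C5-C6 at 1.62 Å (0.95).

Where does the transition state lie? The transition state lies at 47% of the stretch of the path in which the bonds change. Judged by how far the bond changes have come at the transition state, 49% on average (under 40% early, over 60% late), the transition state is central; the per cent of the stretch says where it lies on the way, which is another measure. The climb to the transition state comes out as a 79.4 kcal/mol barrier in electronic energy above the complex of the two partners at B3LYP-D3(BJ)/def2-SVP in the gas phase. Beside it stands an 84.1 kcal/mol barrier in electronic energy above the complex of the two partners at ωB97M-V/def2-TZVP//B3LYP-D3(BJ)/def2-SVP in the gas phase.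

Do the bonds change together or one after the other? Along the path C5-C2 lags behind N8-C6, and along the path N8-C6 changes before C5-C6. Where on the stretch does each of the three bonds that form or break reach its midpoint? N8-C6 reaches half of its change at 26% of the stretch of the path in which the bonds change, C5-C6 reaches half of its change at 48% of that stretch, and C5-C2 reaches half of its change at 57% of that stretch.

The bond to look at next is C5-C2, between the methyl carbon and C2. At 76% of the stretch of the path in which the bonds change the electronic energy at B3LYP-D3(BJ)/def2-SVP in the gas phase is 44.9 kcal/mol above the complex of the two partners, with C5-C2 at 2.07 Å (bond order 0.80), N8-C6 at 1.44 Å (1.00), C5-C6 at 2.37 Å (0.05). The point at 76% of that stretch is not the path's end: its energy stands 62.1 kcal/mol above the minimum at the product end of the path. The step has a -17.2 kcal/mol reaction energy in electronic energy between the minima at the two ends of the path at B3LYP-D3(BJ)/def2-SVP in the gas phase.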